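Here is the reaction, with labels on the atoms that matter: `c1(OC)cc(F)ccc1-c1cncc(n1)C[N:8](CCC[CH2:5][Br:1])CC>>C(C)[N+:8]1([CH2:5]CCC1)Cc1cncc(n1)-c1ccc(F)cc1OC.[Br-:1]`. As drawn, the step is a cyclisation in which an amine expels bromide from its own chain. The forecaster thought about charge before anything else. A neutral molecule should become an ion pair here, and only the attraction between the ammonium centre and the departing bromide should pay for that separation. The forecaster reasoned that this cost would make the barrier a serious one and the transition state late.

What would you weigh against that? The forecaster argued that bromide should be a good leaving group and that the primary carbon C5 should be open to attack. The forecaster thought the closure of a five-membered ring should freeze only a few rotors. And what pulls the other way? The forecaster judged N8 to be a somewhat weaker nucleophile than a simple trialkylamine, since the pyrazine ring should draw density through its methylene link. The forecaster assumed that the short tether would bend the approach at C5 away from a straight line, at some cost. The forecaster concluded that these effects should combine into one figure for the barrier.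

And the two bonds? The forecaster reasoned that bromide would have to leave early in the process for the ion pair to gain enough stabilisation, so C5-Br1 should be greatly stretched. The forecaster expected N8-C5 to be fairly advanced at the saddle point and clearly longer than a finished bond.

Now to the calculation. Energies and coordinates were produced by a neural network potential, OrbMol v2. Counting starts at the starting minimum, in gas-phase free energy (Grimme's treatment of low modes, 298 K, 1 atm), where nothing else is named.

How high is the climb? The step costs a 25.7 kcal/mol barrier. The blind forecast of 24.0 kcal/mol for the barrier was 1.7 kcal/mol too low. And the balance between the two sides? The step comes with a reaction energy of 1.9 kcal/mol from start to end of the path, with the products still together as an ion pair. The path began from a single starting conformer.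

Let us begin with the bond that breaks. The optimised structures give C5-Br1 of length 1.95 Å at the path's reactant end and C5-Br1 at 2.50 Å at the transition state. The guess of 2.60 Å for C5-Br1 was 0.10 Å too long. Wiberg bond orders stem from GFN2-xTB. In those terms you find C5-Br1 with a bond order of 0.54 in the transition structure.

Now the bond that forms. The calculation returns N8-C5 with a bond order of 0.34. The finished ring has N8-C5 at 1.51 Å at the path's end, beside N8-C5 measuring 2.00 Å in the transition structure. The forecast of 2.05 Å for N8-C5 came out 0.05 Å too long. The potential approximates ωB97M-V/def2-TZVPD. The uphill reaction energy belongs to the gas phase. A polar solvent stabilises the ammonium and bromide ions, and there such a ring closure runs downhill.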